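`N#C[C:8]([CH:5]=[CH2:7])=[CH2:2].C[C:9](C1CC1)=[S:4]`

Two bonds to make: C2-C9 and C7-S4, in `N#C[C:8]([CH:5]=[CH2:7])=[CH2:2].C[C:9](C1CC1)=[S:4]>>C[C@@:9]1(C2CC2)[CH2:2][C:8](C#N)=[CH:5][CH2:7][S:4]1`. Nothing gets broken outright, but the pi bonds have to shift. C9-S4 drops to a single bond. C2-C8 and C5-C7 each drop to a single bond too, and C8-C5 rises to a double bond. Reading the drawing: the diene is `[CH2:7]=[CH:5][C:8](=[CH2:2])C#N`, with the cyano group on C8, and its partner is `C[C:9](=[S:4])C1CC1`, whose C9 carries a methyl group and a cyclopropyl group. C2 and C7 are the two ends of the diene. Closing both new bonds gives the six-membered ring of `C[C@@:9]1(C2CC2)[CH2:2][C:8](C#N)=[CH:5][CH2:7][S:4]1`, made of S4, C9, C2, C8, C5 and C7. The saddle point here is the exo one, with cyclopropyl as the reference group.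

The step drawn here, read from left to right, is a hetero-Diels-Alder reaction of a diene with a thiocarbonyl compound.

One saddle point, then, and several honest numbers for it. How high is the barrier? Which kind of energy goes with that height? Counted from where? I want this straight before I quote the step anywhere.

Setting first: the setting, unless another is named: electronic energy, ωB97M-V/def2-TZVP//B3LYP-D3(BJ)/def2-SVP, the gas phase, with a barrier measured from the separated molecules.

Starting bare, the calculation has a barrier that comes to 14.8 kcal/mol above the separated molecules, in electronic energy at ωB97M-V/def2-TZVP//B3LYP-D3(BJ)/def2-SVP in the gas phase. Next on the ladder comes a barrier that comes to 16.3 kcal/mol above the separated molecules, in electronic energy with zero-point energy at ωB97M-V/def2-TZVP//B3LYP-D3(BJ)/def2-SVP in the gas phase. Then comes a barrier that comes to 15.6 kcal/mol above the separated molecules, in enthalpy at ωB97M-V/def2-TZVP//B3LYP-D3(BJ)/def2-SVP in the gas phase.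

The free energy of activation is the difference in Gibbs free energy between the transition state and the starting species, the quantity that goes into a rate constant through transition-state theory.

The plain version is a barrier that comes to 29.7 kcal/mol above the separated molecules, in free energy (harmonic, 1 atm) at ωB97M-V/def2-TZVP//B3LYP-D3(BJ)/def2-SVP in the gas phase. Changing how the low modes are handled gives a barrier that comes to 30.2 kcal/mol above the separated molecules, in free energy (low modes after Grimme, 1 atm) at ωB97M-V/def2-TZVP//B3LYP-D3(BJ)/def2-SVP in the gas phase. Swapping the standard state on the plain version gives a barrier that comes to 27.8 kcal/mol above the separated molecules, in free energy (harmonic, 1 M) at ωB97M-V/def2-TZVP//B3LYP-D3(BJ)/def2-SVP in the gas phase. The same swap on the other version gives a barrier that comes to 28.3 kcal/mol above the separated molecules, in free energy (low modes after Grimme, 1 M) at ωB97M-V/def2-TZVP//B3LYP-D3(BJ)/def2-SVP in the gas phase. I also keep one shift for reference: going from electronic energy to free energy (low modes after Grimme, 1 M) at B3LYP-D3(BJ)/def2-SVP in the gas phase raises the barrier, counted from the separated molecules, by 13.5 kcal/mol.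

Everything so far starts from the two molecules apart. The two partners also form a complex at the reactant end of the path, so there is a second place to begin counting. How far apart do the two zeros lie? Counted from the complex of the two partners the barrier in electronic energy at B3LYP-D3(BJ)/def2-SVP in the gas phase is 4.8 kcal/mol higher than counted from the separated molecules. The depth of the complex is no sharp number here: in a double-zeta basis close partners borrow each other's basis functions, and that lowers both the complex and the transition state by a few kcal/mol against the separated molecules.

Now the count from the complex itself. From that minimum the calculation has a barrier that comes to 18.2 kcal/mol above the complex of the two partners, in electronic energy at ωB97M-V/def2-TZVP//B3LYP-D3(BJ)/def2-SVP in the gas phase. The matching free-energy figure is a barrier that comes to 21.0 kcal/mol above the complex of the two partners, in free energy (low modes after Grimme, 1 M) at ωB97M-V/def2-TZVP//B3LYP-D3(BJ)/def2-SVP in the gas phase.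

Where does the step lead? The path ends with a -31.9 kcal/mol reaction energy between the minima at the two ends of the path, in electronic energy at ωB97M-V/def2-TZVP//B3LYP-D3(BJ)/def2-SVP in the gas phase. The same path also carries a -28.6 kcal/mol reaction energy between the minima at the two ends of the path, in electronic energy at B3LYP-D3(BJ)/def2-SVP in the gas phase.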